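Look at the two drawings before anything else. The diene `[CH2:2]=[CH:3]/[CH:1]=[CH:6]/OC` appears in both reactions, with its methoxy group on C6, one of the two diene ends. Its partner is `[CH2:9]=[CH:4]C#N` in the cyano member and `[CH2:9]=[CH:4][N+](=O)[O-]` in the nitro member. Where does the varied group sit? On C4, an atom that itself takes a new bond. C2-C9 forms, C6-C4 forms, and the product is a six-membered ring with the methoxy group and the varied group on neighbouring carbons, as in `CO[C@H]1C=CCC[C@H]1C#N`.

What would you say from the structures alone? The forecaster reasoned that the methoxy group pushes electron density into the diene. It reasoned that the group on C4 makes the alkene electron-poor, and that the nitro group should pull harder than the cyano group. The forecaster expected the gap between the filled orbital of the diene and the empty orbital of the alkene to shrink further with the nitro group. It would therefore give the nitro member the lower barrier, and the forecaster judged the difference in accepting strength large enough for a clear gap.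

A word on conventions: energies are given in electronic energy at ωB97M-V/def2-TZVP//B3LYP-D3(BJ)/def2-SVP in the gas phase, unless something else is named, and a barrier is counted from the separated molecules. On which member comes out below, the blind forecast that the nitro member would have the lower barrier holds: the barrier in electronic energy above the separated molecules at ωB97M-V/def2-TZVP//B3LYP-D3(BJ)/def2-SVP in the gas phase for the cyano member, 17.1 kcal/mol, is higher than that for the nitro member, 11.8 kcal/mol. As the calculation has it, the barrier in electronic energy above the separated molecules at ωB97M-V/def2-TZVP//B3LYP-D3(BJ)/def2-SVP in the gas phase of the nitro member lies 5.3 kcal/mol below that of the cyano member. The blind forecast of 5.0 kcal/mol for the gap by which the nitro member would lie below the other, both barriers taken in electronic energy above the separated molecules at ωB97M-V/def2-TZVP//B3LYP-D3(BJ)/def2-SVP in the gas phase, came out 0.3 kcal/mol too small, which counts as a hit.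

Now turn to the transition states, each a ring of six reacting atoms, endo in both cases. How do you follow the bonds there? You need a yardstick: the bond orders are of Wiberg's kind, in the IAO basis, at B3LYP-D3(BJ)/def2-SVP. The varied group stands on C4. The bond to ask about at once is C6-C4, and for it the share of its change in bond order that C6-C4 has made at the transition state of the nitro member, 14%, is smaller than that at the transition state of the cyano member, 21%. What about the other new bond? Within each member, C2-C9 is further along than C6-C4 at the transition state of the cyano member, and at the transition state of the nitro member, C2-C9 is further along than C6-C4. Set side by side, the two members are about the same in the mean share of their change in bond order that the two forming bonds have made and the share of its change in bond order that C2-C9 has made, all at the transition state. How evenly do the six bonds change? In the optimised structures the synchronicity at the transition state of the cyano member, 0.60, is larger than that at the transition state of the nitro member, 0.47. On position along the path, the transition state is early in both members.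

Where does each step end? At the product side, the reaction energy in electronic energy between the separate, relaxed molecules of the two sides at ωB97M-V/def2-TZVP//B3LYP-D3(BJ)/def2-SVP in the gas phase for the nitro member, -45.5 kcal/mol, is lower than that for the cyano member, -42.5 kcal/mol. You can also take the barriers at the level of the geometries themselves, where the barrier in electronic energy above the separated molecules at B3LYP-D3(BJ)/def2-SVP in the gas phase for the nitro member, 3.2 kcal/mol, is lower than that for the cyano member, 9.8 kcal/mol.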